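Before trusting any energy, what does the drawing itself say? The dipole `C[N+:7](=[CH2:6])[N-:8]C(=O)C(F)(F)F` has a methylene carbon, C6, at one end, a methyl group on its positively charged middle atom N7, and a trifluoroacetyl group on the negatively charged N8 at the other end. The alkene `O=[N+]([O-])[CH:5]=[CH2:4]` bears a nitro group on C5 and only hydrogens on C4. Which bonds must form? That depends on which way round the two molecules meet. In `C[N+:7](=[CH2:6])[N-:8]C(=O)C(F)(F)F.O=[N+]([O-])[CH:5]=[CH2:4]>>C[N:7]1[CH2:6][C@@H:5]([N+](=O)[O-])[CH2:4][N:8]1C(=O)C(F)(F)F` C6-C5 and N8-C4 form, and the nitro-bearing carbon ends up next to carbon. In `C[N+:7](=[CH2:6])[N-:8]C(=O)C(F)(F)F.O=[N+]([O-])[CH:5]=[CH2:4]>>C[N:7]1[CH2:6][CH2:4][C@@H:5]([N+](=O)[O-])[N:8]1C(=O)C(F)(F)F` C6-C4 and N8-C5 form, and the nitro-bearing carbon ends up next to nitrogen. Each drawn product is a five-membered ring. Each orientation also comes in two shapes of transition state, endo and exo, and that makes four paths: endo substituted carbon at carbon, exo substituted carbon at carbon, exo substituted carbon at nitrogen and endo substituted carbon at nitrogen.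

What might one expect from these structures alone? The forecaster reasoned that donation from the dipole into the alkene would be the decisive interaction. It thought that N8 would be the nucleophilic end of the dipole and that C4 would be the electrophilic carbon of the alkene. The nitro-bearing carbon should then meet a bare methylene in that pairing. The forecaster expected that both paths with the substituted carbon at carbon would lie below the two with it at nitrogen. In those two the nitro group should be pushed against the trifluoroacetyl group. The forecaster expected that the endo path at carbon would lie below the exo one, since the nitro oxygens should interact favourably with the region around N7. The forecaster expected that the exo path at nitrogen would lie below the endo one, since endo should force the nitro and trifluoroacetyl groups together.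

Unless something else is named, an energy here is an electronic energy at ωB97M-V/def2-TZVP on geometries from B3LYP-D3(BJ)/def2-SVP in the gas phase and a barrier is counted from the separated molecules. The blind forecast that the barriers would rise in the order the endo substituted carbon at carbon path, the exo substituted carbon at carbon path, the exo substituted carbon at nitrogen path and the endo substituted carbon at nitrogen path holds as far as the calculation tells them apart: in rising order of the barrier in electronic energy above the separated molecules at ωB97M-V/def2-TZVP//B3LYP-D3(BJ)/def2-SVP in the gas phase: the endo substituted carbon at carbon path, 4.7 kcal/mol; the exo substituted carbon at carbon path, 6.5 kcal/mol; the exo substituted carbon at nitrogen path, 9.5 kcal/mol, and the endo substituted carbon at nitrogen path, 10.0 kcal/mol, about the same.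

Barriers leave a further question: how far have the new bonds come at each transition state? The answer needs lengths and bond orders; the bond orders are of Wiberg's kind, in the IAO basis, at B3LYP-D3(BJ)/def2-SVP. The endo substituted carbon at carbon path shows 2.34 Å for C6-C5 and 2.08 Å for N8-C4 at the transition state of the endo substituted carbon at carbon path. There C6-C5 stands at 26% of its change in bond order, and N8-C4 stands at 37% of its change in bond order. The exo substituted carbon at carbon path has 2.37 Å for C6-C5 and 2.09 Å for N8-C4 at the transition state of the exo substituted carbon at carbon path. Here C6-C5 stands at 27% of its change in bond order, and N8-C4 stands at 38% of its change in bond order.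

What of the two paths at nitrogen, where the partners in each bond are exchanged? The exo substituted carbon at nitrogen path shows 2.09 Å for C6-C4 and 2.35 Å for N8-C5 at the transition state of the exo substituted carbon at nitrogen path. On this path C6-C4 stands at 41% of its change in bond order, and N8-C5 stands at 22% of its change in bond order. At the transition state of the exo substituted carbon at nitrogen path, N8-C5 is less advanced than C6-C4. The endo substituted carbon at nitrogen path has 2.09 Å for C6-C4 and 2.32 Å for N8-C5 at the transition state of the endo substituted carbon at nitrogen path. Its bond orders give this: C6-C4 stands at 44% of its change in bond order, and N8-C5 stands at 23% of its change in bond order. At the transition state of the endo substituted carbon at nitrogen path, C6-C4 is further along than N8-C5. And the place of these saddle points along the path? The transition state is early in all four paths.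

Now the pair at carbon, which share one drawn product: what separates them? The endo substituted carbon at carbon path is favoured over the exo substituted carbon at carbon path, of the paths computed, and the barrier in electronic energy above the separated molecules at ωB97M-V/def2-TZVP//B3LYP-D3(BJ)/def2-SVP in the gas phase of the exo substituted carbon at carbon path lies 1.8 kcal/mol above that of the endo substituted carbon at carbon path. Set beside the nitrogen paths, the barrier in electronic energy above the separated molecules at ωB97M-V/def2-TZVP//B3LYP-D3(BJ)/def2-SVP in the gas phase of the exo substituted carbon at nitrogen path lies 4.8 kcal/mol above that of the endo substituted carbon at carbon path. For the remaining path, the barrier in electronic energy above the separated molecules at ωB97M-V/def2-TZVP//B3LYP-D3(BJ)/def2-SVP in the gas phase of the endo substituted carbon at nitrogen path lies 5.3 kcal/mol above that of the endo substituted carbon at carbon path. The series as a whole spans a range of 5.3 kcal/mol between the lowest and the highest value of the barrier in electronic energy above the separated molecules at ωB97M-V/def2-TZVP//B3LYP-D3(BJ)/def2-SVP in the gas phase in the series.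

What of the products? In rising order of the reaction energy in electronic energy between the separate, relaxed molecules of the two sides at ωB97M-V/def2-TZVP//B3LYP-D3(BJ)/def2-SVP in the gas phase: the endo substituted carbon at nitrogen path, -48.3 kcal/mol, and the exo substituted carbon at nitrogen path, -48.3 kcal/mol, about the same; the endo substituted carbon at carbon path, -47.1 kcal/mol, and the exo substituted carbon at carbon path, -47.1 kcal/mol, about the same. Does the reaction energy go along with the barrier here?

Among the four paths, in every pair that differs in both, the lower barrier in electronic energy above the separated molecules at ωB97M-V/def2-TZVP//B3LYP-D3(BJ)/def2-SVP in the gas phase goes with the higher reaction energy between the separate, relaxed molecules of the two sides; in one further pair the barrier differs though the reaction energy does not.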